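Read off the drawing: in chloroketene, `O=[C:1]=[CH:5]Cl`, C5 is the end carbon and carries a chlorine and one hydrogen. It is double-bonded to C1, and C1 carries nothing else except its double-bonded oxygen, so it has no hydrogen of its own. The partner is dimethoxyacetaldehyde, `COC(OC)[CH:9]=[O:2]`. Here C9 is the aldehyde carbon, with one hydrogen and a double bond to O2. Right next to C9 stands the acetal carbon, which carries two methoxy groups and one hydrogen. Note to self: this acetal carbon is a neighbour of the reacting atoms, with none of its own bonds on the list of changes.

What happens at these atoms: C5-C9 forms, from the ketene's end carbon to the aldehyde carbon, and C1-O2 forms, from the ketene's carbonyl carbon to the aldehyde oxygen. In the same step, C5-C1 drops to a single bond and C9-O2 drops to a single bond.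

The product is `COC(OC)[C@H:9]1[O:2][C:1](=O)[C@H:5]1Cl`, a cyclic ester with a four-membered ring. Going round the ring: O2, C1, C5, C9, and back to O2. Where everything ends up: C1 is now the ester carbonyl carbon and keeps its outer oxygen, while O2 is the ring oxygen, singly bonded to C1 and C9. The chlorine and the hydrogen stay on C5, which is the ring carbon next to the ester carbonyl. The acetal group and the hydrogen stay on C9, which is the ring carbon next to the ring oxygen, and both methoxy groups remain on the acetal carbon, outside the ring. C5 and C9 are adjacent stereocentres in the product as drawn.

For this reaction's class there is a card, counted over 36 reactions that we computed ourselves; as drawn, each is a [2+2] cycloaddition of a ketene with a carbonyl compound to a beta-lactone, and each has a path that joins its two ends; all of them pair a monosubstituted ketene with an aliphatic aldehyde, and vary in the group on the ketene's end carbon and in the group that bears the formyl group. A barrier counts from the separated molecules; all energies are electronic, at ωB97M-V/def2-TZVP//B3LYP-D3(BJ)/def2-SVP in the gas phase. Eight of ten barriers of the card lie between 11.7 kcal/mol and 22.3 kcal/mol; the median is 17.1 kcal/mol. Tried on its own members, each left out in turn, the median of the others misses the calculated barrier by 3.3 kcal/mol on the mean; 44% of these estimates lie within two kcal/mol. The card's estimate for this reaction, made without it, comes to 17.0 kcal/mol. The barrier from the calculation itself is 17.9 kcal/mol. Among the card's barriers this one lies inside the span that holds eight of ten. The estimate missed by 0.9 kcal/mol, too low; that is smaller than the card's mean error of 3.3 kcal/mol. At the saddle point, for C5-C9 eight of ten of the card's reactions have 2.17 Å to 2.48 Å, the card estimates 2.31 Å, and the calculation gives 2.23 Å; for C1-O2 eight of ten of the card's reactions have 1.66 Å to 1.99 Å, the card estimates 1.87 Å, and the calculation gives 1.91 Å. The saddle point is early, judged by how far the bond changes have come.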